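I start with what is drawn. One molecule is `Fc1cccc([N:3]=[N+:6]=[N-:5])c1`. Its chain has three nitrogens. N3 carries the fluorophenyl ring, N6 stands in the middle with the formal plus charge, and N5 is the terminal atom with the formal minus charge. The ring has its fluorine meta to N3. The other molecule is `O=[N+]([O-])[CH:8]=[CH2:4]`. It has two alkene carbons. C8 carries the nitro group and one hydrogen. C4 is a methylene end with no substituent. Each molecule has one substituted end and one bare end. That gives two ways to join them.

Either way, two bonds form and a ring of five atoms closes. Path one is the substituted carbon at substituted nitrogen path: `Fc1cccc([N:3]=[N+:6]=[N-:5])c1.O=[N+]([O-])[CH:8]=[CH2:4]>>O=[N+]([O-])[C@@H:8]1[N:3](c2cccc(F)c2)[N:6]=[N:5][CH2:4]1`. Here N3-C8 forms and N5-C4 forms. Path two is the substituted carbon at terminal nitrogen path: `Fc1cccc([N:3]=[N+:6]=[N-:5])c1.O=[N+]([O-])[CH:8]=[CH2:4]>>O=[N+]([O-])[C@H:8]1[N:5]=[N:6][N:3](c2cccc(F)c2)[CH2:4]1`. Here N3-C4 forms and N5-C8 forms. On both paths the carbon-carbon double bond drops to a single bond, and so does the N3-N6 double bond. In the product of path one, C8 and N3 are neighbours in the ring. In the product of path two, they are not.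

What would one guess from the structures alone? The forecaster reasoned that the azide would act as the electron-rich partner and the nitro alkene as the electron-poor one. It reasoned that the empty orbital of the alkene would be polarized toward C4. It thought that the filled orbital of the azide would have its larger lobe on N3. The forecaster argued that N3 should therefore pair with C4 and N5 with C8. It also reasoned that the nitro group and the fluorophenyl ring would interfere with each other on neighbouring ring atoms. The forecaster expected that the substituted carbon at terminal nitrogen path would have the lower barrier.

The level is ωB97M-V/def2-TZVP//B3LYP-D3(BJ)/def2-SVP in the gas phase, the energies are given in electronic energy and a barrier is counted from the separated molecules, unless something else is named. The blind forecast that the substituted carbon at terminal nitrogen path would have the lower barrier does not hold: the barrier in electronic energy above the separated molecules at ωB97M-V/def2-TZVP//B3LYP-D3(BJ)/def2-SVP in the gas phase on the substituted carbon at substituted nitrogen path, 16.8 kcal/mol, and that on the substituted carbon at terminal nitrogen path, 15.9 kcal/mol, are about the same.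

I want the gap as one figure. The barrier in electronic energy above the separated molecules at ωB97M-V/def2-TZVP//B3LYP-D3(BJ)/def2-SVP in the gas phase of the substituted carbon at terminal nitrogen path and that of the substituted carbon at substituted nitrogen path lie 0.9 kcal/mol apart, which counts as about the same. My verdict on the fork is short: the substituted carbon at terminal nitrogen path and the substituted carbon at substituted nitrogen path lie too close to name a winner.

Next I look inside the transition states. Bonds and charges are what I can compare there, and I fix what those words mean. Bond orders are Wiberg bond orders in the IAO basis and charges are IAO charges, at B3LYP-D3(BJ)/def2-SVP. Where along its path does each saddle point sit? The transition state is early in both paths. Then I turn to the shares of bond change and the charges on the nitrogens. The two paths are about the same in the mean share of their change in bond order that the two forming bonds have made, the charge on N3 and the charge on N5, all at the transition state.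

I spend my attention on the remaining questions. Synchronicity is the next one. The synchronicity at the transition state of the substituted carbon at substituted nitrogen path, 0.79, is smaller than that at the transition state of the substituted carbon at terminal nitrogen path, 0.89.

The alkene carbons come after that. C4 meets N5 on path one and N3 on path two. C8 meets N3 on path one and N5 on path two. I keep both carbons side by side, path by path. Path one shows -0.26 e on C4 at the transition state of the substituted carbon at substituted nitrogen path and -0.08 e on C8. Path two shows -0.22 e on C4 at the transition state of the substituted carbon at terminal nitrogen path and -0.13 e on C8.

Now the ends of the paths. The two products are different rings, so each path has its own reaction energy. The reaction energy in electronic energy between the separate, relaxed molecules of the two sides at ωB97M-V/def2-TZVP//B3LYP-D3(BJ)/def2-SVP in the gas phase on the substituted carbon at terminal nitrogen path, -29.1 kcal/mol, is higher than that on the substituted carbon at substituted nitrogen path, -31.9 kcal/mol.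

As a second look at the barriers, the barrier in electronic energy above the separated molecules at B3LYP-D3(BJ)/def2-SVP in the gas phase on the substituted carbon at substituted nitrogen path, 10.4 kcal/mol, and that on the substituted carbon at terminal nitrogen path, 10.8 kcal/mol, are about the same.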